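How high is the barrier of this ring closure, and from where is that height counted?

Begin with the drawing: `FC(F)(F)/[CH:3]=[CH:8]/COC/[CH:1]=[CH:6]/[CH:7]=[CH:4]/Cl>>FC(F)(F)[C@H:3]1[C@@H:8]2COC[C@H:1]2[CH:6]=[CH:7][C@H:4]1Cl`. The trifluoromethyl group sits on C3 and the chlorine on C4. C8 and C1 each carry a methylene, and those two methylenes are joined through one oxygen, so a chain of three atoms links C8 to C1. The step drawn here, read from left to right, is an intramolecular Diels-Alder reaction. Bonds C1-C8 and C4-C3 form, C6-C7 rises to a double bond, and C1-C6, C7-C4 and C8-C3 each drop to a single bond. The product holds a six-membered carbon ring fused to a five-membered ring containing the oxygen.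

From the structures alone, one would expect the trifluoromethyl group to draw electrons from its double bond and to ease the closure somewhat. The forecaster judged the chlorine on C4 roughly neutral. The forecaster reasoned that the short chain would hold the reacting ends in place and keep the barrier moderate. The forecaster reasoned that two carbon-carbon pi bonds would become two sigma bonds and that this would be strongly exothermic; it expected the fused rings to give part of that back.

Now for numbers, and first a convention: unless something else is named, an energy here is an electronic energy at ωB97M-V/def2-TZVP on geometries from B3LYP-D3(BJ)/def2-SVP in the gas phase and a barrier is counted from the reactant at its lowest located minimum. The calculation gives a 28.6 kcal/mol barrier above the reactant at its lowest located minimum, in electronic energy at ωB97M-V/def2-TZVP//B3LYP-D3(BJ)/def2-SVP in the gas phase. The blind forecast of 24.0 kcal/mol for the barrier in electronic energy above the reactant at its lowest located minimum at ωB97M-V/def2-TZVP//B3LYP-D3(BJ)/def2-SVP in the gas phase was 4.6 kcal/mol too low.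

Where else can the count start? The path of this step has a starting point of its own. The same saddle point there carries a 24.4 kcal/mol barrier above the minimum at the reactant end of the path, in electronic energy at ωB97M-V/def2-TZVP//B3LYP-D3(BJ)/def2-SVP in the gas phase.

Next comes the level of theory, where the barrier in electronic energy above the reactant at its lowest located minimum in the gas phase, always with the saddle point and the minima on both sides as optimised at B3LYP-D3(BJ)/def2-SVP, comes to 23.8 kcal/mol at B3LYP-D3(BJ)/def2-SVP, 31.0 kcal/mol at B3LYP/6-31G(d), 28.9 kcal/mol at M06-2X/def2-TZVP and 28.6 kcal/mol at ωB97M-V/def2-TZVP. Taking the first comparison, from B3LYP-D3(BJ)/def2-SVP to B3LYP/6-31G(d)//B3LYP-D3(BJ)/def2-SVP the barrier, counted from the reactant at its lowest located minimum, rises by 7.2 kcal/mol; both barriers are in electronic energy in the gas phase. In the same way, from B3LYP-D3(BJ)/def2-SVP to M06-2X/def2-TZVP//B3LYP-D3(BJ)/def2-SVP the barrier, counted from the reactant at its lowest located minimum, rises by 5.1 kcal/mol; both barriers are in electronic energy in the gas phase.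

And where does the step lead? The path ends with a reaction energy of -33.4 kcal/mol between the minima at the two ends of the path, in electronic energy at ωB97M-V/def2-TZVP//B3LYP-D3(BJ)/def2-SVP in the gas phase. The geometry's own level has a reaction energy of -28.8 kcal/mol between the minima at the two ends of the path, in electronic energy at B3LYP-D3(BJ)/def2-SVP in the gas phase. The step also has a reaction energy of -35.3 kcal/mol between the reactant and the product, each at its lowest located minimum, in electronic energy at ωB97M-V/def2-TZVP//B3LYP-D3(BJ)/def2-SVP in the gas phase. The blind forecast of -33.0 kcal/mol for the reaction energy in electronic energy between the reactant and the product, each at its lowest located minimum at ωB97M-V/def2-TZVP//B3LYP-D3(BJ)/def2-SVP in the gas phase was 2.3 kcal/mol too high.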